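What path does the step `c1coc(C[C:1]#[CH:7])n1.C[S:8][OH:9]>>C[S@@:8]([C:1](Cc1ncco1)=[CH2:7])=[O:9]` take, and how high is its barrier?

C1 and C7 are the two carbons of a terminal triple bond. C7 carries one hydrogen. C1 carries a methylene group, and that group links it to a five-membered ring of three carbons, one oxygen and one nitrogen, at the ring carbon between oxygen and nitrogen. On the other molecule, S8 carries a methyl group and O9, and O9 carries H9. Partner A is `[CH:7]#[C:1]Cc1ncco1`, which bears C1 and C7, and partner B is `C[S:8][OH:9]`, which bears H9, S8 and O9.

As drawn, from left to right, this step is a syn addition of a sulfenic acid to an alkyne over five centres, giving the vinyl sulfoxide.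

Comparing the two sides of the drawing gives the list of changes. Two bonds form, C7-H9 and C1-S8, and one breaks, O9-H9. C7-C1 is drawn triple on the left and double on the right, and S8-O9 single on the left and double on the right. In the product, C7 bears two hydrogens, C1 bears S8 and the methylene group, and S8 keeps O9. H9 therefore has to travel from O9 to C7, while S8 has to reach C1.

Does the path pass through an intermediate, or does it cross a single saddle point? The path runs in one stage. What are the three bond lengths at that saddle point? The optimised structure has C7-H9 at 1.47 Å and C1-S8 at 2.36 Å and O9-H9 at 1.14 Å at the transition state. The path starts from O9-H9 at 0.98 Å at the reactant end of the path and ends with C7-H9 at 1.10 Å at the product end of the path and C1-S8 at 1.83 Å.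

By bond order is meant the Wiberg bond order in the IAO basis, by charge the IAO charge, at B3LYP-D3(BJ)/def2-SVP. How far has each bond come? C7-H9 has made 36% of its change in bond order at the transition state, and O9-H9 has made 37% of its change in bond order. Along the path O9-H9 and C7-H9 change together, and O9-H9 and C7-H9 are about equally far along at the transition state. For the bond to sulfur, C1-S8 has made 46% of its change in bond order at the transition state. Where between the two ends does the structure lie? The three forming and breaking bonds have made 39% of their change in bond order on average, and the saddle point is early.

Which partner gives electrons on the way there? Partner B has given up 0.18 e of charge at the transition state, and partner A has taken up 0.18 e of charge at the transition state.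

How high is the barrier? Here the level is M06-2X/def2-TZVP//B3LYP-D3(BJ)/def2-SVP in the gas phase, energies are told in free energy (low modes after Grimme, 1 atm) and a barrier is measured from the separated molecules, save where something else is named. The calculation arrives at a barrier that comes to 22.9 kcal/mol above the separated molecules, in free energy (low modes after Grimme, 1 atm) at M06-2X/def2-TZVP//B3LYP-D3(BJ)/def2-SVP in the gas phase.

What does it cost to bend each partner into shape, and what comes back from their contact? The electronic distortion energy of partner A at B3LYP-D3(BJ)/def2-SVP in the gas phase, 20.4 kcal/mol, is larger than that of partner B, 16.5 kcal/mol. The 20.4 kcal/mol of electronic energy to distort partner A, the 16.5 kcal/mol of electronic energy to distort partner B and the electronic interaction energy of -33.0 kcal/mol between them add up to the barrier of 3.9 kcal/mol in electronic energy above the separated molecules at B3LYP-D3(BJ)/def2-SVP in the gas phase.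

Where does the step end? The vinyl sulfoxide stands at a reaction energy that comes to -13.4 kcal/mol between the separate, relaxed molecules of the two sides, in free energy (low modes after Grimme, 1 atm) at M06-2X/def2-TZVP//B3LYP-D3(BJ)/def2-SVP in the gas phase.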